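The phenoxy member is `C[C:5]#[N+:4][CH-:8][C:10](Oc1ccccc1)=[C:6](C)[CH3:1]>>C/[CH:5]=[N:4]/[CH:8]=[C:10](/Oc1ccccc1)[C:6](C)=[CH2:1]`, and the cyano member is `C[C:5]#[N+:4][CH-:8][C:10](C#N)=[C:6](C)[CH3:1]>>C/[CH:5]=[N:4]/[CH:8]=[C:10](/C#N)[C:6](C)=[CH2:1]`.

The two reactions drawn here belong to one class: read from left to right, each is a [1,6] shift of hydrogen from a methyl group, cis to the dipole on the far carbon of the vinyl group, to the nitrile carbon of a C-vinyl nitrile ylide, giving a 2-azatriene.

One group separates the two: C10 carries a phenoxy group in the phenoxy member and a cyano group in the cyano member, and every other atom is drawn alike. Each reactant is a nitrile ylide with a vinyl group on C8. C5 bears a methyl group and is triple-bonded to N4, which has the formal plus charge. N4 is joined to C8, a carbon with one hydrogen and the formal minus charge. C8 is bonded to C10, and C10 is double-bonded to C6. C6 bears two methyl groups; one of them is C1, which holds H1.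

The drawn change is the same in both members. H1-C1 breaks and H1-C5 forms, in one step. Along the chain, C1-C6 rises to a double bond, C6-C10 drops to a single bond, and C10-C8 rises to a double bond.

The varied group sits on C10, in the chain between the two ends of the shift. C10 takes part in neither the bond that forms nor the bond that breaks, though both of its bonds within the chain are redrawn. The phenoxy group is attached to C10 through oxygen, the cyano group through carbon.

Each product is an azatriene: C1 is a methylene end on C6, and C5 carries the former H1 and its methyl group, double-bonded to N4. The varied group stays on C10.

Every barrier below is an electronic energy at B3LYP-D3(BJ)/def2-SVP; the two barriers have the same kind of zero: the reactant at its lowest located minimum; which barrier is the lower is said only for gaps over 1.0 kcal/mol; one set of geometries, from the gas phase, serves both media.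

In the gas phase the calculation gives 13.4 kcal/mol for the phenoxy member and 12.1 kcal/mol for the cyano member; the gap is 1.3 kcal/mol, and the lower barrier is the cyano member's.

For the phenoxy member the barrier in a conductor-like polarizable continuum model of toluene is 14.0 kcal/mol, for the cyano member it is 12.2 kcal/mol; the cyano member's is the lower by 1.8 kcal/mol.

Set against the gas phase, the conductor-like model of toluene moves the phenoxy member's barrier by +0.6 kcal/mol and the cyano member's by +0.1 kcal/mol; with its sign, as the cyano member's barrier less the phenoxy member's, the gap reads -1.3 kcal/mol and then -1.8 kcal/mol: a move of 0.5 kcal/mol.

For the 162 pairs counted in this class, which 148 reactions make up, 0.6 kcal/mol is the median size of a barrier's move and 0.1 kcal/mol that of a gap's; eight of ten gaps move by 0.3 kcal/mol or less; 55 of the pairs have a gap that is called in the gas phase: in the conductor-like model of toluene the order is kept in 50 of these, turned round in none and too close to call in 5; this pair is one of those counted.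

When a further pair of the class is taken up, the gap in the gas phase stands for the gap in the conductor-like model of toluene, give or take 0.3 kcal/mol in eight cases of ten; a barrier by itself moves by 0.6 kcal/mol in the median, at least twice as far as a gap (0.1 kcal/mol); none of these numbers says how accurate the continuum model is.

The gap of this pair moves by 0.5 kcal/mol, which lies beyond the 0.3 kcal/mol that covers eight cases of ten; the order of the two holds, with the cyano member the lower in the gas phase as in the conductor-like model of toluene.

How often such an estimate holds was counted on some computed cases of the class; for further cases it may hold less often.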